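Start with what sits on the atoms that will react. In `C[N-:3][N+:2]#[C:4]C(F)(F)F` a chain of three atoms runs from N3, which carries a methyl group and the formal negative charge, through N2, which carries the formal positive charge, to C4, which carries a trifluoromethyl group. In `CC(=O)OC[C:6]#[C:1]C` the triple bond joins C6, which carries the acetoxymethyl chain, to C1, which carries a methyl group.

Each end of the first molecule can meet either end of the second, so there are two ways to close a ring. Path 1 pairs C4 with C1 and N3 with C6: `C[N-:3][N+:2]#[C:4]C(F)(F)F.CC(=O)OC[C:6]#[C:1]C>>CC(=O)OC[c:6]1[n:3](C)[n:2][c:4](C(F)(F)F)[c:1]1C`. Here C4-C1 forms and N3-C6 forms. Path 2 crosses the pairing: `C[N-:3][N+:2]#[C:4]C(F)(F)F.CC(=O)OC[C:6]#[C:1]C>>CC(=O)OC[c:6]1[c:4](C(F)(F)F)[n:2][n:3](C)[c:1]1C`. There C4-C6 forms and N3-C1 forms. Both paths give a five-membered ring with two neighbouring nitrogens, and the two products differ only in where the groups end up. In `CC(=O)OC[c:6]1[c:1](C)[c:4](C(F)(F)F)[n:2][n:3]1C`, from path 1, the acetoxymethyl chain on C6 stands next to the methyl on N3, and the methyl on C1 stands next to the trifluoromethyl group on C4. In `CC(=O)OC[c:6]1[c:4](C(F)(F)F)[n:2][n:3](C)[c:1]1C`, from path 2, the chain on C6 stands next to the trifluoromethyl group on C4, and the methyl on C1 stands next to the methyl on N3.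

The forecaster reasoned that the trifluoromethyl group would drain density from C4. It reasoned that C4 would then seek the alkyne carbon with the larger share of the occupied pi density. The forecaster judged that the methyl on C1 would push density toward C6, and that C6 would pair best with C4 on path 2. The forecaster thought that groups meeting at the nitrogen end would be felt somewhat more than those at the carbon end, and that this should lean toward path 2 as well. The forecaster expected that the two barriers would lie close together and that path 2 would have the lower one by a small margin.

Unless something else is named, an energy here is an electronic energy at ωB97M-V/def2-TZVP on geometries from B3LYP-D3(BJ)/def2-SVP in the gas phase, and a barrier is counted from the separated molecules. For the two barriers, the blind forecast that path 2 would have the lower barrier does not hold: the barrier in electronic energy above the separated molecules at ωB97M-V/def2-TZVP//B3LYP-D3(BJ)/def2-SVP in the gas phase on path 1, 8.3 kcal/mol, and that on path 2, 8.2 kcal/mol, are about the same. Set side by side, the barrier in electronic energy above the separated molecules at ωB97M-V/def2-TZVP//B3LYP-D3(BJ)/def2-SVP in the gas phase of path 2 and that of path 1 lie 0.1 kcal/mol apart, which counts as about the same. Path 2 and path 1 lie too close to name a winner.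

How far have the new bonds come at the top of each path? On both paths the reacting atoms form a ring of five atoms. Bond orders are Wiberg bond orders in the IAO basis, at B3LYP-D3(BJ)/def2-SVP. On path 1, C4-C1 has covered 17% of the way to its product bond order at the transition state of path 1, and N3-C6 has covered 14% of the way to its product bond order. At the transition state of path 1, C4-C1 and N3-C6 are about equally far along. Path 2 brings its own pair of new bonds: C4-C6 has covered 16% of the way to its product bond order at the transition state of path 2, and N3-C1 has covered 13% of the way to its product bond order. C4-C6 and N3-C1 are about equally far along at the transition state of path 2. As for the position on the way from the two molecules to the ring, the transition state is early in both paths. Across the pair, the two paths are about the same in the mean share of their change in bond order that the two forming bonds have made and the synchronicity, all at the transition state.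

What separates the two paths at the far end is the pair of products with their swapped groups. Turning to those products, the reaction energy in electronic energy between the separate, relaxed molecules of the two sides at ωB97M-V/def2-TZVP//B3LYP-D3(BJ)/def2-SVP in the gas phase on path 1, -118.6 kcal/mol, is higher than that on path 2, -120.5 kcal/mol. One more pair of barriers comes from the method behind the geometries: the barrier in electronic energy above the separated molecules at B3LYP-D3(BJ)/def2-SVP in the gas phase on path 1, 2.0 kcal/mol, is lower than that on path 2, 3.3 kcal/mol.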